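In `C[C:1]1(C)[C:9](=O)[NH:6][CH:5]1O>>C[C:1](C)=[CH:5]O.O=[C:9]=[NH:6]` the bonds to track are C1-C9 and C5-N6, which break, and C1-C5 and N6-C9, each of which rises to a double bond. By its class are meant the steps of two public data sets, computed anew, that share its pattern of bonds formed, broken and changed in order between the same elements.

Reactant as drawn, `C[C:1]1(C)[C:9](=O)[NH:6][CH:5]1O`: a neutral beta-lactam, with a four-membered ring made of C1, C9, N6 and C5. C9 is the carbonyl carbon of the lactam and N6 is the ring nitrogen, which carries one hydrogen. C1 carries two methyl groups and has no hydrogen; its two ring bonds go to C9 and C5. C5 carries one hydroxyl group and one hydrogen, and its ring bonds go to C1 and N6, which puts oxygen and nitrogen on the same carbon. Note for later: every bond of the ring is on the list of changes, and none of the bonds to the methyl groups, the hydroxyl group or any hydrogen is.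

One molecule goes in and two neutral molecules come out. The first product is an enol, `C[C:1](C)=[CH:5]O`: C1-C5 is now a double bond, and C1 has lost its link to the carbonyl carbon. The second product is isocyanic acid, `[NH:6]=[C:9]=O`: N6-C9 is now a double bond, and C9 bears two double bonds, one to oxygen and one to N6. No formal charge appears on either side of the arrow. At the saddle point the reacting atoms C1, C5, N6 and C9 form a ring of four atoms.

Counted from the minimum at the reactant end of the path: electronic energies, gas phase, geometries from B3LYP-D3(BJ)/def2-SVP throughout. At M06-2X/def2-TZVP this step's barrier is 44.0 kcal/mol, at ωB97M-V/def2-TZVP 44.5 kcal/mol: a move by +0.5 kcal/mol. Of its class 85 steps are computed alike: for them that move has a median of +0.6 kcal/mol, and eight of ten lie between -0.3 kcal/mol and +1.7 kcal/mol: this step lies inside that span. Add the class's median to a barrier at M06-2X/def2-TZVP: in eight of ten or more of these steps the sum lay within 1.1 kcal/mol of the barrier at ωB97M-V/def2-TZVP; on a next step of the class allow for as much. This step's own sum, 44.6 kcal/mol, misses its barrier at ωB97M-V/def2-TZVP by 0.1 kcal/mol: within the allowance; without the median added the miss is 0.5 kcal/mol; this step is one of the 85 steps counted.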